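`CO[CH2:3]/[CH:4]=[CH:9]\[CH:5]=[CH2:7]>>CO/[CH:3]=[CH:4]/[CH:9]=[CH:5]\[CH3:7]`

`CC(=O)[CH2:3]/[CH:4]=[CH:9]\[CH:5]=[CH2:7]>>CC(=O)/[CH:3]=[CH:4]/[CH:9]=[CH:5]\[CH3:7]`

One class holds both reactions shown: taken from left to right as drawn, either one is a [1,5]-sigmatropic hydrogen shift.

The single change between the two structures is the group on C3: a methoxy group in the methoxy member, an acetyl group in the acetyl member. The left-hand side of each reaction is an open-chain diene built on the carbon chain C3, C4, C9, C5, C7, in which C3 is a saturated carbon bearing H3 and the group, and C7 is a terminal methylene. The right-hand side is an isomeric diene on that chain, in which C7 is a methyl end bearing the former H3. In both members H3-C7 forms and H3-C3 breaks. C3-C4 and C9-C5 each rise to a double bond, while C4-C9 and C5-C7 each drop to a single bond. On each side the group stands directly on C3, an atom whose bonds change, attached through its oxygen in the methoxy member and through its carbonyl carbon in the acetyl member.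

One definition serves both members: right-hand side less left-hand side, taken between the reactant and the product, each at its lowest located minimum; the level B3LYP-D3(BJ)/def2-SVP and the gas phase are common to the four reaction energies; structures are not part of the comparison: reactants and products are those of B3LYP-D3(BJ)/def2-SVP, and so are the harmonic frequencies; two reaction energies within 1.0 kcal/mol of each other are too close to call; otherwise the more negative one is named as the lower; in the zero-point-corrected energy each molecule's electronic energy is raised by the zero-point energy of its harmonic vibrations. In electronic energy the methoxy member shows a reaction energy of -9.4 kcal/mol, the acetyl member one of -7.0 kcal/mol; the methoxy member's reaction energy is the lower of the two, by 2.4 kcal/mol. For the reaction energy in the zero-point-corrected energy the calculation returns -9.4 kcal/mol for the methoxy member and -7.2 kcal/mol for the acetyl member; the difference comes to 2.2 kcal/mol, and the lower value belongs to the methoxy member. Run the acetyl member's reaction forwards and the methoxy member's backwards, on paper: the energy of that exchange is the acetyl member's reaction energy less the methoxy member's. Between electronic energy and the zero-point-corrected energy the shifts in reaction energy are 0.0 kcal/mol for the methoxy member, -0.2 kcal/mol for the acetyl member; that takes the difference from +2.4 kcal/mol to +2.2 kcal/mol: a change of 0.2 kcal/mol. In this class, where 146 pairs of 105 reactions are counted, one reaction energy shifts by 0.2 kcal/mol and a pair's difference by 0.1 kcal/mol (median sizes); in eight pairs out of ten the difference changes by 0.2 kcal/mol at most; a lower member is named in electronic energy in 81 pairs; in the zero-point-corrected energy that member stays lower in 74, gives way in none, and the call is too close in 7; that count includes this pair. For one more pair from the class, no correction is applied: the difference in electronic energy is taken over in the zero-point-corrected energy, and eight times out of ten that misses by 0.2 kcal/mol or less; in 74 of the 81 ranked pairs the lower member stays the same; single reaction energies are shifted at least twice as much, 0.2 kcal/mol against 0.1 kcal/mol in the median; what is measured is the change of the kind of energy, not the error of the harmonic treatment. This pair's own difference changes by 0.2 kcal/mol between the two settings, within the rule's 0.2 kcal/mol; the ranking is the same both times: the methoxy member lies lower in electronic energy and in the zero-point-corrected energy.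

How often such an estimate holds was counted on some computed cases of the class; for further cases it may hold less often.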